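The first thought on seeing the structures would be a question: which end of the one molecule should meet which end of the other? The reaction as drawn is `C[C:4]#[N+:1][CH2-:5].CCC(=O)/[CH:7]=[CH:6]\C>>CCC(=O)[C@H:7]1[C:4](C)=[N:1][CH2:5][C@H:6]1C`.

As drawn, from left to right, this step is a 1,3-dipolar cycloaddition of a nitrile ylide to an alkene.

Partner A is `[CH2-:5][N+:1]#[C:4]C`, which bears N1, C4 and C5, and partner B is `C/[CH:6]=[CH:7]\C(=O)CC`, which bears C6 and C7.

Reading the drawing settles what must change. N1 sits between C4 and C5, with the positive formal charge on N1 and the negative one on C5, a methylene end. C4 carries a methyl group. In the other molecule, C7 carries the carbonyl group and C6 a methyl group. Two bonds form, C4-C7 and C5-C6, and C7-C6 drops to a single bond. The product is drawn with a five-membered ring that holds one nitrogen.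

What would somebody with only these structures foresee? The forecaster reasoned that C5 should be the most nucleophilic site of partner A. It reasoned that C6 should be the most electrophilic site of partner B, since the carbonyl group would pull density away from it. The forecaster expected the main frontier interaction to run between C5 and C6. It expected C5-C6 to be the shorter of the two forming distances at the transition state.

How far along the path should the saddle point lie, and how high? The forecaster reasoned that the match between the two partners would make the transition state early. It argued that the methyl group on C6 and the carbonyl group next to the forming C4-C7 bond would add to the barrier. It argued that conjugation of the s-cis carbonyl group should pay back part of this cost at C7. The forecaster concluded with one figure for the barrier above the separated molecules and one length for each forming bond.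

Now the calculation. The optimised saddle point carries a single imaginary frequency of 284i cm-1. Along the path the bonds change in one stage.

Take the bond between the carbon next to N1 and the carbon bearing the carbonyl group. The optimised structure has a C4-C7 distance of 2.57 Å at the transition state, and a C4-C7 distance of 1.53 Å at the product end of the path. The blind forecast of 2.55 Å for C4-C7 at the transition state turned out 0.02 Å too short, which counts as a hit.

The other forming bond joins the methylene end to the carbon bearing the methyl group. For this pair the computed geometry has a C5-C6 distance of 2.39 Å, and a C5-C6 distance of 1.55 Å at the product end of the path. The blind forecast of 2.22 Å for C5-C6 at the transition state turned out 0.17 Å too short.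

How far have the bonds come at this point? Bond orders can answer that, and by bond order is meant the Wiberg bond order in the IAO basis, by charge the IAO charge, at B3LYP-D3(BJ)/def2-SVP. The saddle point has a C4-C7 bond order of 0.15 at the transition state and a C5-C6 bond order of 0.27. Among the bonds already present, the computed structure has a C7-C6 bond order of 1.58 and a C5-N1 bond order of 1.41. Counted as progress, the two forming bonds have made 21% of their change in bond order on average. The blind forecast that the transition state would be early holds: the transition state is early.

What has passed between the two molecules by then? In the calculation, partner A has given up 0.20 e of charge at the transition state, and partner B has taken up 0.20 e of charge at the transition state. The frontier orbitals of the separate partners come next: the gap from the HOMO of partner B to the LUMO of partner A at B3LYP-D3(BJ)/def2-SVP, 6.4 eV, is larger than the gap from the HOMO of partner A to the LUMO of partner B at B3LYP-D3(BJ)/def2-SVP, 3.8 eV.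

Energies remain. What follows is electronic energy at ωB97M-V/def2-TZVP on geometries from B3LYP-D3(BJ)/def2-SVP in the gas phase, with each barrier counted from the separated molecules, wherever nothing else is named. What does reaching the saddle-point geometry take from each molecule? The electronic distortion energy of partner A at B3LYP-D3(BJ)/def2-SVP in the gas phase, 10.1 kcal/mol, is larger than that of partner B, 5.6 kcal/mol. Opposite that stands an electronic interaction energy of -16.1 kcal/mol between the two distorted partners at the transition state at B3LYP-D3(BJ)/def2-SVP in the gas phase.

The step as a whole comes with a reaction energy of -76.5 kcal/mol at ωB97M-V/def2-TZVP//B3LYP-D3(BJ)/def2-SVP in the gas phase, in electronic energy, between the separate, relaxed molecules of the two sides. How high is the pass on the way there? The climb comes out as a 2.3 kcal/mol barrier at ωB97M-V/def2-TZVP//B3LYP-D3(BJ)/def2-SVP in the gas phase, in electronic energy, above the separated molecules. The blind forecast of 9.0 kcal/mol for the barrier in electronic energy above the separated molecules at ωB97M-V/def2-TZVP//B3LYP-D3(BJ)/def2-SVP in the gas phase turned out 6.7 kcal/mol too high.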